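A: Start from the drawing: `C1CC1[B:1](C1CC1)[CH2:3][C:2]#[N:6]>>C1CC1[B:1](C1CC1)[N:6]=[C:2]=[CH2:3]`. B1 carries two cyclopropyl rings and the methylene carbon C3. C3 is bonded to C2 of the cyano group, and the nitrogen of that group is N6.

B: And the second member?

A: It is `[N:6]#[C:2][CH2:3][B:1](C1CCC1)C1CCC1`, the same chain with two cyclobutyl rings on boron. The cyclopropyl ring has three carbon atoms and the cyclobutyl ring four. That is the one change, and it sits directly on B1, the atom at which both drawn bond changes happen. B1-N6 forms and B1-C3 breaks. Along the shift, C3-C2 rises to a double bond and C2-N6 drops to a double bond.

B: What would one expect from the structures alone?

A: The forecaster reasoned that two cyclopropyl rings would stabilise the empty p orbital of trigonal boron through their bent ring bonds. That donation should switch off as boron is pulled toward tetrahedral in the transition state. The cyclobutyl ring was expected to donate far less and to leave boron more acidic toward N6. The forecaster concluded that the cyclobutyl member would have the lower barrier, and it guessed the size of the gap. What follows is electronic energy at ωB97M-V/def2-TZVP on geometries from B3LYP-D3(BJ)/def2-SVP in the gas phase wherever nothing else is named, with each barrier counted from the reactant at its lowest located minimum. The blind forecast that the cyclobutyl member would have the lower barrier holds: the barrier in electronic energy above the reactant at its lowest located minimum at ωB97M-V/def2-TZVP//B3LYP-D3(BJ)/def2-SVP in the gas phase for the cyclobutyl member, 27.3 kcal/mol, is lower than that for the cyclopropyl member, 31.0 kcal/mol. As to the size of the gap, the blind forecast of 1.5 kcal/mol for the gap by which the cyclobutyl member would lie below the other, both barriers taken in electronic energy above the reactant at its lowest located minimum at ωB97M-V/def2-TZVP//B3LYP-D3(BJ)/def2-SVP in the gas phase, came out 2.2 kcal/mol too small.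

B: Say the difference once more, from one member to the other.

A: Across the ring change, the calculation finds that the barrier in electronic energy above the reactant at its lowest located minimum at ωB97M-V/def2-TZVP//B3LYP-D3(BJ)/def2-SVP in the gas phase of the cyclobutyl member lies 3.7 kcal/mol below that of the cyclopropyl member.

B: Now each transition state. How far has B1-N6 come, how far B1-C3, and what charges sit on B1, C3 and N6?

A: By bond order is meant the Wiberg bond order in the IAO basis, by charge the IAO charge, at B3LYP-D3(BJ)/def2-SVP. For these quantities, the two members are about the same in the share of its change in bond order that B1-N6 has made, the share of its change in bond order that B1-C3 has made, the charge on B1, the charge on C3 and the charge on N6, all at the transition state.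

B: Where on the path does the saddle point stand?

A: In the optimised structures, the transition state is central in both members.

B: And where does the step end?

A: It ends at `[CH2:3]=[C:2]=[N:6][B:1](C1CC1)C1CC1` and `[CH2:3]=[C:2]=[N:6][B:1](C1CCC1)C1CCC1`, with boron now on N6. Between the two ends of the path, the computed result is that the reaction energy in electronic energy between the reactant and the product, each at its lowest located minimum at ωB97M-V/def2-TZVP//B3LYP-D3(BJ)/def2-SVP in the gas phase for the cyclopropyl member, 2.2 kcal/mol, and that for the cyclobutyl member, 1.8 kcal/mol, are about the same.

B: How does the pair look at the level used for the geometries?

A: In the calculation, the barrier in electronic energy above the reactant at its lowest located minimum at B3LYP-D3(BJ)/def2-SVP in the gas phase for the cyclobutyl member, 27.1 kcal/mol, is lower than that for the cyclopropyl member, 31.2 kcal/mol.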